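Student: In `C=N/[CH:5]=[C:1](/[OH:8])[C:6](N)=O`, where along the path does the amide carbon let go of C1 and take hold of C5, and how high is the climb?

Start with what is drawn. The labelled reactant is `C=N/[CH:5]=[C:1](/[OH:8])[C:6](N)=O`. C1 and C5 are joined by a double bond. C1 carries the hydroxyl oxygen O8 and the amide carbon C6. C5 carries one hydrogen and the nitrogen of an imine group. In the product, `[H]/[O+:8]=[C-:1]/[CH:5](N=C)[C:6](N)=O`, the amide carbon sits on C5, next to that imine nitrogen, and C1 keeps only O8 and C5 as neighbours. C1 is drawn there with a negative formal charge and O8 with a positive one. So C6-C1 breaks, C6-C5 forms, C1-C5 drops to a single bond and C1-O8 rises to a double bond. C6, C1 and C5 are the three reacting carbons, and they make up a ring of three atoms at the transition state.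

What would one expect from these structures alone? The forecaster reasoned that the reactant is a well stabilised enol, and it reasoned that the product with its divalent carbon should lie very much above it. The forecaster thought that the reverse migration onto such a carbon should cost only a small barrier, so the forward barrier was expected to stand just above the energy of reaction. The forecaster inferred from the same gap that the transition state should look like the product and come late. On the sequence, it expected the migrating carbon to loosen from C1 and lean over the double bond, with the bond to C5 expected to reach its full length only near the end. The forecaster pictured a single bridged transition state with no intermediate, so the path should run in one stage.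

Now walk along the computed path. Two conventions come in here: by bond order is meant the Wiberg bond order in the IAO basis, and what follows is electronic energy at B3LYP-D3(BJ)/def2-SVP in the gas phase wherever nothing else is named, with each barrier counted from the minimum at the reactant end of the path. Look at the two bonds of C6 at the start of the stretch: at 1% of the stretch of the path in which the bonds change the electronic energy at B3LYP-D3(BJ)/def2-SVP in the gas phase is 44.3 kcal/mol above the minimum at the reactant end of the path, with C6-C5 at 2.25 Å (bond order 0.06), C6-C1 at 1.56 Å (0.91). Next, keep your eye on the same two distances at the other end of the stretch, where the amide carbon has moved across: at 100% of that stretch the energy is 67.9 kcal/mol, with C6-C5 at 1.61 Å (bond order 0.81), C6-C1 at 2.23 Å (0.06).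

Between these two points lies the top. In the calculation, the transition state lies at 57% of the stretch of the path in which the bonds change. Regarding its position, the blind forecast that the transition state would be late does not hold: judged by how far the bond changes have come, the transition state is central.

Do the two bonds of C6 change one by one? C6-C1 reaches half of its change at 49% of the stretch of the path in which the bonds change, and C6-C5 reaches half of its change at 57% of that stretch. As for their sequence, the blind forecast that C6-C1 would change before C6-C5 along the path has the numbers leaning in its favour: they put C6-C1 ahead, though not by enough on every measure for a firm call.

The forecast that the path would run in one stage holds: the path has a single stage.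

That leaves the height. The top of the path corresponds to a barrier in electronic energy above the minimum at the reactant end of the path at B3LYP-D3(BJ)/def2-SVP in the gas phase that comes to 81.5 kcal/mol. At this level, the drop from the top to the product end of the stretch puts the reverse barrier higher than the forecaster expected. A single-point energy on the same geometries yields a barrier in electronic energy above the minimum at the reactant end of the path at ωB97M-V/def2-TZVP//B3LYP-D3(BJ)/def2-SVP in the gas phase that comes to 76.0 kcal/mol. For the height of the climb, the blind forecast of 55.0 kcal/mol for the barrier in electronic energy above the minimum at the reactant end of the path at B3LYP-D3(BJ)/def2-SVP in the gas phase came out 26.5 kcal/mol too low.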